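`C[C:1](C(O)N[CH3:3])=[O:4]`

Take the structures as drawn, and begin with what sits on the reacting atoms: C1 is a carbonyl carbon, doubly bonded to O4, and it carries a methyl group and a neighbouring carbon that bears a hydroxyl group; C3 is the methyl carbon on the nitrogen, and H3 is one of its three hydrogens. Here is the reaction: `C[C:1](C(O)N[CH3:3])=[O:4]>>C[C:1]1([OH:4])C(O)N[CH2:3]1`. A class means here the same pattern of bonds that form, break or change their order, between the same elements; its members are steps of two public data sets, computed anew.

What is the reactant, then? It is `[CH3:3]NC(O)[C:1](C)=[O:4]`, an open chain with a methyl ketone at one end. The carbon next to C1 holds the hydroxyl group, one hydrogen and the nitrogen. That nitrogen holds one hydrogen, the hydroxyl-bearing carbon and C3. So you can trace a path from C1 to C3 through two atoms, the hydroxyl-bearing carbon and the nitrogen, and there is as yet no bond between the two ends.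

Which bonds change? C3-H3 breaks. O4-H3 forms, so H3 ends up on the oxygen of the carbonyl group. C3-C1 forms, and this is the bond that joins the two ends of the chain. C1-O4 drops to a single bond.

What do you see at the saddle point? There the reacting atoms C1, O4, H3 and C3 form a ring of four atoms.

And what is new in the product, `C[C:1]1([OH:4])[CH2:3]NC1O`? It has a four-membered ring, made of C1, C3, the nitrogen and the hydroxyl-bearing carbon. C1 now bears a hydroxyl group of its own, through O4, beside its methyl group, and C3 is a methylene group in the ring.

Both barriers are electronic energies in the gas phase, counted from the minimum at the reactant end of the path, on geometries from B3LYP-D3(BJ)/def2-SVP. This step's barrier reads 86.4 kcal/mol at B3LYP/def2-SVP and 85.9 kcal/mol at B3LYP-D3(BJ)/def2-SVP, a move by -0.5 kcal/mol. Of its class 95 steps are computed alike: for them that move has a median of -0.5 kcal/mol, and eight of ten lie between -1.4 kcal/mol and 0.0 kcal/mol: this step lies inside that span. A small median move, -0.5 kcal/mol: what counts on a next step of this class computed alike is the allowance, 0.9 kcal/mol around the barrier at B3LYP/def2-SVP with the median added: it held in eight of ten or more of these steps. On this step itself 86.4 kcal/mol with the median added gives 85.9 kcal/mol, 0.0 kcal/mol from the 85.9 kcal/mol at B3LYP-D3(BJ)/def2-SVP: within that allowance; taken as it is, the barrier at B3LYP/def2-SVP misses that at B3LYP-D3(BJ)/def2-SVP by 0.5 kcal/mol; this step is one of the 95 steps counted.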